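`[CH2:2]=[S+:4][O-:8].C[C:1](C)=[CH:3]c1ccncc1>>C[C:1]1(C)[CH2:2][S:4][O:8][C@H:3]1c1ccncc1`

`[CH2:2]=[S+:4][O-:8].C[C:1](C)=[CH:3]C(F)(F)F>>C[C:1]1(C)[CH2:2][S:4][O:8][C@H:3]1C(F)(F)F`

As drawn, from left to right, either reaction is a 1,3-dipolar cycloaddition of a sulfine (a thiocarbonyl oxide) to an alkene.

The two reactions differ at one position: C3 carries a 4-pyridyl group in the 4-pyridyl member and a trifluoromethyl group in the trifluoromethyl member. The 4-pyridyl group is a pyridine ring attached through the ring carbon opposite its nitrogen; the trifluoromethyl group is one carbon bearing three fluorine atoms. The remaining atoms are common to both members. The dipole is the same molecule in each case, a sulfine whose middle atom S4 carries the formal positive charge, with the methylene carbon C2 at one end and O8, with the formal negative charge, at the other. The alkene has C1 as one end, bearing two methyl groups, and C3 as the other, bearing one hydrogen and the varied group. In both members two new bonds form, C2-C1 and O8-C3. No bond is drawn as breaking: C2-S4 drops to a single bond, and C1-C3 drops to a single bond. The varied group sits directly on a reacting atom: C3 is one end of the new bond O8-C3. Each product is an uncharged, saturated five-membered ring running C1, C2, S4, O8, C3, with both methyl groups on C1 and the varied group on the stereocentre C3.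

Either member's barrier starts from the separated molecules; the barriers are given in electronic energy, in the gas phase; no structure is optimised anew for either level: the geometries are those of B3LYP-D3(BJ)/def2-SVP; gaps of 1.0 kcal/mol or less are left uncalled. The barriers at B3LYP/def2-SVP are 21.2 kcal/mol for the 4-pyridyl member and 21.5 kcal/mol for the trifluoromethyl member: 0.3 kcal/mol apart, and so too close to call. At B3LYP-D3(BJ)/def2-SVP one finds a barrier of 10.9 kcal/mol for the 4-pyridyl member and of 12.3 kcal/mol for the trifluoromethyl member; between the two lies a gap of 1.4 kcal/mol, the 4-pyridyl member being the lower. Set against B3LYP/def2-SVP, B3LYP-D3(BJ)/def2-SVP moves the 4-pyridyl member's barrier by -10.3 kcal/mol and the trifluoromethyl member's by -9.2 kcal/mol; the gap between the two, counted as the trifluoromethyl member's barrier less the 4-pyridyl member's, changes from +0.3 kcal/mol to +1.4 kcal/mol, by 1.1 kcal/mol. Over 436 counted pairs, made of 356 reactions of this class, a barrier's move has a median size of 10.2 kcal/mol, a gap's move one of 0.6 kcal/mol, and eight of ten gaps move by no more than 1.1 kcal/mol; the order that is called at B3LYP/def2-SVP, in 280 pairs, stands at B3LYP-D3(BJ)/def2-SVP in 250, is turned round in none and is too close to call in 30; this pair is one of those counted. Turning to a further pair of the class, the gap at B3LYP-D3(BJ)/def2-SVP is estimated as the gap at B3LYP/def2-SVP, plus or minus 1.1 kcal/mol in eight cases of ten; against a gap's 0.6 kcal/mol, a barrier's own median move is 10.2 kcal/mol: twice as much or more; these numbers leave aside how near either level comes to the truth. The gap of this pair moves by 1.1 kcal/mol, which lies within the 1.1 kcal/mol that covers eight cases of ten; at B3LYP/def2-SVP the two are too close to call; at B3LYP-D3(BJ)/def2-SVP the 4-pyridyl member has the lower barrier.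

How often such an estimate holds was counted on some computed cases of the class; for further cases it may hold less often.

The def2-SVP basis is too small for the bonds of oxidised sulfur. On the same geometries the more reliable ωB97M-V/def2-TZVP gives barriers of 22.9 kcal/mol for the 4-pyridyl member and 24.6 kcal/mol for the trifluoromethyl member.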